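Bonds before anything else: in `C/[N+:9]([CH2-:3])=[CH:7]\C#N.FC(F)(F)[CH:8]=[CH2:6]>>C[N:9]1[CH2:3][C@H:8](C(F)(F)F)[CH2:6][C@@H:7]1C#N`, which ones between the labelled atoms have to be made, and which broken? As drawn, from left to right, this step is a 1,3-dipolar cycloaddition of an azomethine ylide to an alkene. You have to make two new carbon-carbon bonds, C7-C6 and C3-C8. What breaks? As drawn, nothing breaks outright. C6-C8 drops to a single bond. C3-N9 is drawn as a single bond on both sides of the arrow.

Now take the two molecules in turn. What does the ylide offer you? A chain of three atoms: C3, N9 and C7. C3 is a methylene end with a formal negative charge. N9 carries the formal positive charge, a methyl group and a double bond to C7. C7 bears one hydrogen and the cyano group. And the alkene? C6 is its methylene end, and C8 bears one hydrogen and the trifluoromethyl group.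

So which end goes to which? You can read the pairing off the labels: the ylide's methylene end C3 is joined to C8, the carbon with the trifluoromethyl group, and C7, the carbon with the cyano group, is joined to C6, the methylene end of the alkene. The saddle point the calculation finds for this step has the endo shape.

What is new in the product? A ring of five atoms, N9, C3, C8, C6 and C7, with no formal charge left on it. N9 bears the methyl group and three single bonds, and C7 and C8 are stereocentres as drawn, each with its own group and one hydrogen.

On geometries from B3LYP-D3(BJ)/def2-SVP throughout: electronic energies in the gas phase, with barriers from the complex of the two partners. The barriers here count from the complex to which the two molecules first bind: at M06-2X/def2-TZVP it lies 5.9 kcal/mol below them, and from them the barrier would read -2.1 kcal/mol, a negative number. 3.8 kcal/mol at M06-2X/def2-TZVP, 3.5 kcal/mol at ωB97M-V/def2-TZVP: this step's barrier moves by -0.3 kcal/mol between the two. Over 308 steps of the class, computed alike, that change has a median of -0.3 kcal/mol; its middle eight tenths run from -0.6 kcal/mol to +0.2 kcal/mol: this step lies inside that span. The class's median move, -0.3 kcal/mol, is small: what counts on a next step of this class computed alike is the allowance: the barrier at M06-2X/def2-TZVP with the median added came within 0.5 kcal/mol of the barrier at ωB97M-V/def2-TZVP in eight of ten or more of these steps. For this step too the sum came within the allowance: 3.5 kcal/mol, 0.0 kcal/mol from its barrier at ωB97M-V/def2-TZVP; taken as it is, the barrier at M06-2X/def2-TZVP misses that at ωB97M-V/def2-TZVP by 0.3 kcal/mol; this step is itself among the 308 steps counted.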